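Which bonds have to be made and broken? The labels of `C[N+:7](C)([O-:8])[CH2:3][C:4]#[C:6]c1ccccc1>>C[N:7](C)[O:8][C:6](c1ccccc1)=[C:4]=[CH2:3]` name them: C6-O8 forms and C3-N7 breaks.

The step drawn here, read from left to right, is a [2,3] shift of propargylamine N-oxides to O-allenyl hydroxylamines.

What is the reactant? N7 carries a formal positive charge and bears two methyl groups, the methylene carbon C3 and O8, and O8 carries a formal negative charge. C3 is joined to C4, and C4 is triply bonded to C6, which bears the phenyl group.

What is the product? It is a molecule with no formal charges: N7 bears its two methyl groups and O8, and O8 is joined to C6. C6 bears the phenyl group and stands at one end of an allene, with C4 in the middle and the methylene end at C3.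

What becomes of the carbon chain between the reacting ends? C4-C3, single as drawn in the reactant, rises to a double bond. C6-C4, triple as drawn in the reactant, is drawn double in the product.

The structures are the gas-phase ones throughout, and a solvent model is laid on them in single-point calculations; a barrier is counted from the reactant at its lowest located minimum; every barrier here is an electronic energy at B3LYP-D3(BJ)/def2-SVP.

This step has a barrier of 17.3 kcal/mol in a conductor-like polarizable continuum model of acetonitrile and one of 15.6 kcal/mol in the SMD (solvation model based on density) continuum model of acetonitrile; that makes a shift of -1.7 kcal/mol.

Taking the 36 counted steps of the class together, a median shift of -1.1 kcal/mol is found, and a span of -1.7 kcal/mol to -0.8 kcal/mol for eight of ten; this step is one of the counted; it lies at the lower edge of that span.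

For a further step that belongs to this class, the barrier in the SMD model of acetonitrile is estimated as the one in the conductor-like model of acetonitrile less 1.1 kcal/mol, in most cases within 0.6 kcal/mol, the span's greatest distance from the median; the margin speaks of the shift alone and leaves open whether either model is right; the margin of this class is larger than half of its median shift (0.6 kcal/mol against 1.1 kcal/mol): in eight of ten counted steps the barrier shifts the same way, by -1.7 kcal/mol at one end and -0.8 kcal/mol at the other, so the class gives the direction and not the size.

With this step's own numbers the rule reads 17.3 kcal/mol less 1.1 kcal/mol, or 16.2 kcal/mol; in the SMD model of acetonitrile the calculation finds 15.6 kcal/mol; the two lie 0.6 kcal/mol apart, inside the margin; without the 1.1 kcal/mol of the rule the gap is 1.7 kcal/mol.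

How often such an estimate holds was counted on some computed cases of the class; for further cases it may hold less often.

On the same geometries the more reliable ωB97M-V/def2-TZVP puts this step's gas-phase barrier 9.9 kcal/mol higher than B3LYP-D3(BJ)/def2-SVP does.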